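Take the forecaster's seat for a moment. It was given the drawn structures, the list of bonds that change, the level and the medium; it was given no computed number at all. This is the drawing it had: `C=[C:3](/[N:7]=[N:9]/C)[CH:8]=O>>C=[C:3]=[N:7][N:9](C)[CH:8]=O`. What can you read off it? On the left, C3 carries a methylene end, the formyl carbon C8 and the nitrogen N7. N7 is double-bonded to N9, and N9 bears the methyl group. On the right, the formyl carbon sits on N9, and C3 is the middle of a cumulated chain running from the methylene carbon through C3 to N7. So the formyl group moves from C3 to N9. One bond breaks and one forms: C3-C8 breaks and C8-N9 forms. Meanwhile C3-N7 rises to a double bond and N7-N9 drops to a single bond. At the transition state the reacting atoms form a ring of four atoms: C3, N7, N9 and C8.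

What should such a shift cost? The forecaster reasoned that the lone pair on N9 could add to the electrophilic carbonyl carbon as the azo and carbonyl pi systems reorganise. The forecaster expected the carbonyl oxygen to steady C8 as that carbon turned tetrahedral. What would pull the other way? The forecaster thought that a carbon would release the acyl group less readily than a heteroatom. The forecaster judged the cumulated product to be less stable than the conjugated reactant, so the step should be uphill. A barrier of the size common for concerted acyl transfers between carbon and nitrogen was therefore expected. And the look of the saddle point? The forecaster reasoned that an uphill step should have a late transition state resembling the product. The forecaster pictured C3-C8 stretched beyond a normal single bond and C8-N9 close to a long single bond.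

Now to the calculation. How many stages does the path have? The path has a single stage. Barriers are counted from the minimum at the reactant end of the path; unless something else is named they are given in electronic energy, in the gas phase, at B3LYP-D3(BJ)/def2-SVP. How high is the climb? The calculation gives a 45.3 kcal/mol barrier in electronic energy above the minimum at the reactant end of the path at B3LYP-D3(BJ)/def2-SVP in the gas phase. The blind forecast of 37.0 kcal/mol for the barrier in electronic energy above the minimum at the reactant end of the path at B3LYP-D3(BJ)/def2-SVP in the gas phase lies 8.3 kcal/mol under the calculated value. And the energy balance of the whole step? It comes to a -6.2 kcal/mol reaction energy in electronic energy between the minima at the two ends of the path at B3LYP-D3(BJ)/def2-SVP in the gas phase.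

Next, the geometry, one bond at a time. Take the new bond, whose end point is a C8-N9 distance of 1.38 Å at the product end of the path. The optimised structure at the top of the climb has a C8-N9 distance of 1.54 Å at the transition state. The forecast of 1.70 Å for C8-N9 is 0.16 Å longer than the calculated value. Turn to the bond that breaks, which starts from a C3-C8 distance of 1.50 Å at the reactant end of the path. Along the path it reaches a C3-C8 distance of 1.86 Å at the transition state. The forecast of 2.10 Å for C3-C8 is 0.24 Å longer than the calculated value.

One definition for what comes next: by bond order is meant the Wiberg bond order in the IAO basis, by charge the IAO charge. The two bonds of the shift carry a C8-N9 bond order of 0.79 at the transition state and a C3-C8 bond order of 0.54. The chain between them shows a C3-N7 bond order of 1.34 and an N7-N9 bond order of 1.48. What do the atoms carry? N9 has a charge of -0.14 e on N9 at the reactant end of the path, then a charge of 0.04 e on N9 at the transition state. For C8 the computed values are a charge of 0.23 e on C8 at the reactant end of the path and a charge of 0.23 e on C8 at the transition state. How far have the two main bonds come? C8-N9 stands at 68% of its change in bond order, and C3-C8 stands at 47% of its change in bond order. The two forming and breaking bonds have made 57% of their change in bond order on average, with a synchronicity of 0.82 at the transition state. The blind forecast that the transition state would be late does not hold: the transition state is central.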